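Groups on the reacting atoms, read off the drawing: `C1CC1[C:2]#[N+:1][O-:6].O=C/[CH:3]=[CH:4]/C(F)(F)F>>O=C[C@@H:3]1[O:6][N:1]=[C:2](C2CC2)[C@H:4]1C(F)(F)F`. On the left, C2 carries a cyclopropyl ring; on the right, C3 carries a formyl group and C4 a trifluoromethyl group, and each of these two alkene carbons has one hydrogen. The step drawn here, read from left to right, is a 1,3-dipolar cycloaddition of a nitrile oxide to an alkene.

Now the two molecules, for my own record. The nitrile oxide has a reacting chain of three atoms: C2 is triple-bonded to N1, N1 bears a formal plus charge, and O6, single-bonded to N1, bears a formal minus charge. The cyclopropyl ring, three carbons, stays intact in the product. The alkene is a chain of four carbons: the aldehyde carbon, C3, C4, then the carbon with three fluorines. Its double bond, C4-C3, is drawn E. The aldehyde group also stays intact.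

Two bonds form, each joining one end of the nitrile oxide to one alkene carbon. C2-C4 is a new carbon-carbon bond, and O6-C3 is a new carbon-oxygen bond. Note the pairing: the carbon with the cyclopropyl ring goes to the carbon with the trifluoromethyl group, and the oxygen goes to the carbon with the formyl group. C2-N1 goes from triple to double as drawn. C4-C3 drops to a single bond. At the saddle point the reacting atoms form a ring of five atoms, and the formyl carbonyl group is s-cis to the reacting C4-C3 double bond.

New in the product is a five-membered ring of C3, O6, N1, C2 and C4, with no formal charges and with stereocentres drawn at C3 and C4.

Both barriers are electronic energies in the gas phase, counted from the complex of the two partners, on geometries from B3LYP-D3(BJ)/def2-SVP. Counted from the separated molecules this step's barrier at B3LYP-D3(BJ)/def2-SVP is 0.8 kcal/mol: the two first bind to a complex 10.1 kcal/mol below them, and it is from that complex that the climb to the saddle point starts; so the barriers here count from it. Keep basis-set superposition in mind: with a double-zeta basis, partners that sit close use each other's basis functions, so the complex and the saddle point both come out a few kcal/mol too low relative to the separated molecules. The barrier of this step: 10.9 kcal/mol at B3LYP-D3(BJ)/def2-SVP; 13.9 kcal/mol at ωB97M-V/def2-TZVP; the move, +3.0 kcal/mol. Over 1,474 steps of the class, computed alike, that change has a median of +2.7 kcal/mol; its middle eight tenths run from +1.7 kcal/mol to +3.5 kcal/mol: this step lies inside that span. Add the class's median to a barrier at B3LYP-D3(BJ)/def2-SVP: in eight of ten or more of these steps the sum lay within 1.0 kcal/mol of the barrier at ωB97M-V/def2-TZVP; on a next step of the class allow for as much. For this step the sum is 13.6 kcal/mol and the barrier at ωB97M-V/def2-TZVP 13.9 kcal/mol: 0.3 kcal/mol apart, within the allowance; with nothing added the two barriers lie 3.0 kcal/mol apart; this step is one of the 1,474 steps counted.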